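The two partners are `C/C=C\N` and `CCO`. In the first, written with labels as `C/[CH:1]=[CH:6]\N`, C1 carries a methyl group and C6 carries the amino group, and a double bond joins the two carbons. In the second, `O[CH2:7][CH3:9]`, C7 carries the hydroxyl group and the hydrogen H7, while its neighbour C9 is the methyl carbon and carries H9.

Which bonds must change? The products `[CH2:9]=[CH:7]O` and `C[CH2:1][CH2:6]N` give the answer. C7-H7 breaks and C9-H9 breaks. H7-C1 forms and H9-C6 forms. C7-C9 rises to a double bond, and C6-C1 drops to a single bond. The reacting atoms close a ring of six atoms at the transition state.

What would one expect for the height of the barrier? The forecaster reasoned that two strong bonds to hydrogen would have to be loosened while the new double bond would be only partly there. It reasoned that the hydroxyl group should make H7 hydride-like, and that C1 should be the wrong end of the double bond to receive such a hydrogen. H9 was expected to be the more protic hydrogen, and C6 was expected to be the less nucleophilic carbon. The forecaster concluded that the substituents would give some relief and that the cost should stay close to that of a transfer between plain hydrocarbons.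

What would one expect for the course of the path? The forecaster argued that the two transfers should be unequal, so that H7 would move first and H9 would follow in a second phase. For H9 itself, the forecaster thought that the bond to C9 would have to loosen before the bond to C6 could grow. The forecaster judged that the two sides should lie close in energy, so that the transition state should sit near the middle.

Two conventions come before any number. For the energies, energies are given in electronic energy at B3LYP-D3(BJ)/def2-SVP in the gas phase, unless something else is named, and a barrier is counted from the complex of the two partners. For the bonds, the bond orders are of Wiberg's kind, in the IAO basis.

How do the four bonds to hydrogen stand at the top of the path? There each hydrogen lies between its old carbon and its new one: 49% into the stretch of the path in which the bonds change, the electronic energy at B3LYP-D3(BJ)/def2-SVP in the gas phase stands at 56.9 kcal/mol above the complex of the two partners; H7-C1 is 1.27 Å long (bond order 0.59), H9-C6 is 1.56 Å long (0.32), C7-H7 is 1.54 Å long (0.34), C9-H9 is 1.26 Å long (0.62).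

How high is that top? The computed climb is a barrier of 56.9 kcal/mol in electronic energy above the complex of the two partners at B3LYP-D3(BJ)/def2-SVP in the gas phase. An energy on the same geometry yields a barrier of 64.3 kcal/mol in electronic energy above the complex of the two partners at ωB97M-V/def2-TZVP//B3LYP-D3(BJ)/def2-SVP in the gas phase. The blind forecast of 47.0 kcal/mol for the barrier in electronic energy above the complex of the two partners at B3LYP-D3(BJ)/def2-SVP in the gas phase was 9.9 kcal/mol too low.

Where does the transition state lie? On its place among the bond changes, the blind forecast that the transition state would be central holds: judged by how far the bond changes have come, the transition state is central.

Does the path fall into separate parts? As to its shape, the forecast that the path would run in two stages does not hold: the path has a single stage.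

What of the sequence at H9? The forecast that C9-H9 would change before H9-C6 along the path stays open: the calculation does not settle it.

What remains is the product end, where the thing to look at is each hydrogen at its new carbon and its distance from the old one: 96% into the stretch of the path in which the bonds change, the electronic energy at B3LYP-D3(BJ)/def2-SVP in the gas phase stands at 23.5 kcal/mol above the complex of the two partners; H7-C1 is 1.11 Å long (bond order 0.89), H9-C6 is 1.10 Å long (0.88), C7-H7 is 1.88 Å long (0.05), C9-H9 is 1.87 Å long (0.06).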